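Picture yourself in the forecaster's seat. What could it see? The reactant `[H]/N=[CH:6]/[C:8](N)=[CH:4]/C`, the product `[H]/N=[C:6]1/[CH:8](N)[CH:4]1C`, the list of bonds that change, the method and the medium. What could it not see? Any number of the calculation.

Read the two drawings with me. In the reactant C6 is the imine carbon and carries H6. Its neighbour C8 bears the amino group and is double-bonded to C4, which carries the methyl group. In the product the former H6 sits on C8, and C6, C8 and C4 make a three-membered ring with the imine nitrogen outside it. Between the two pictures C6-H6 breaks, C8-H6 forms and C6-C4 forms. The C8-C4 bond drops to a single bond. The reacting atoms at the saddle point form a ring of four.

How did the forecaster argue from there? The forecaster reasoned that the open reactant is stabilised by conjugation of the imine with the neighbouring double bond, with the amino group feeding into it. It reasoned that the product gives all of this up and puts two saturated carbons into a small ring, so the product should lie above the reactant. The forecaster thought that a carbon-hydrogen bond on an unsaturated carbon would have to be broken while the ring was only partly made, so the barrier should be costly. It expected some help from the amino group and from the methyl group, but it judged that neither could offset the cost. From a step that it expected to be strongly uphill, the forecaster inferred a late transition state. It pictured H6 there as closer to C8 than to C6.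

Now to the calculation, beginning with geometry. The saddle point shows lengths of 1.32 Å for C8-H6 and 2.49 Å for C6-C4 and 1.35 Å for C6-H6 at the transition state. How far has each bond changed? A word on the measure before the figures: charges are IAO charges and bond orders are Wiberg bond orders in the IAO basis, at B3LYP-D3(BJ)/def2-SVP on the data set's geometries. On the hydrogen's old bond: C6-H6 stands at 53% of its change in bond order at the transition state. On its new bond: C8-H6 stands at 43% of its change in bond order. On the ring-closing bond: C6-C4 stands at 29% of its change in bond order. Setting the breaking bond beside the ring closure, C6-H6 is further along than C6-C4 at the transition state. As an overall figure, the three forming and breaking bonds have made 42% of their change in bond order on average at the transition state. The calculation also gives a C8-C4 bond order of 1.35.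

How high is the barrier? You need the convention for that: unless something else is named, an energy here is an electronic energy at B3LYP-D3/TZVP in the gas phase, and a barrier is counted from the reactant as the data set optimised it on its own. The energies are the RGD1 data set's own, at B3LYP-D3/TZVP; the set assigned the saddle point to this reaction with a trained classifier and reports no path followed from it at a DFT level; bond orders and charges are ours, at B3LYP-D3(BJ)/def2-SVP on the data set's geometries. For the forward direction the calculation gives a barrier in electronic energy at B3LYP-D3/TZVP in the gas phase (above the reactant as the data set optimised it on its own) that comes to 97.5 kcal/mol. For the two sides against each other it gives a reaction energy of 30.1 kcal/mol in electronic energy at B3LYP-D3/TZVP in the gas phase (between the molecules of the two sides, each as the data set optimised it on its own). For the way back it gives a reverse barrier in electronic energy at B3LYP-D3/TZVP in the gas phase (above the product as the data set optimised it on its own) that comes to 67.4 kcal/mol.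

Now go through the items one at a time. On the barrier: the blind forecast of 72.0 kcal/mol for the barrier in electronic energy at B3LYP-D3/TZVP in the gas phase (above the reactant as the data set optimised it on its own) lies 25.5 kcal/mol under the calculated value. On the position of the saddle point: the blind forecast that the transition state would be late does not hold: the saddle point is central. On the bond that H6 makes: the blind forecast of 1.24 Å for C8-H6 at the transition state is 0.08 Å shorter than the calculated value and counts as a hit. On the bond that H6 gives up: the forecast of 1.42 Å for C6-H6 is 0.07 Å longer than the calculated value and counts as a hit.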